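`CC(C)/[CH:2]=[S+:4]/[O-:3].C[C:8]#[C:5]C=O`

How does the barrier of this step differ between two kinds of calculation, and what do I allow for on a next step like it?

Let us take it slowly, beginning with what sits at the reacting atoms as drawn: C2 carries an isopropyl group and one hydrogen, S4 carries O3, C8 carries a methyl group and C5 carries an aldehyde group, in `CC(C)/[CH:2]=[S+:4]/[O-:3].C[C:8]#[C:5]C=O>>CC(C)[C@@H:2]1[S:4][O:3][C:5](C=O)=[C:8]1C`. The step drawn here, read from left to right, is a 1,3-dipolar cycloaddition of a sulfine (a thiocarbonyl oxide) to an alkyne.

The sulfine is the left-hand molecule. C2 is doubly bonded to S4, and S4 is bonded to O3, with a formal positive charge on S4 and a formal negative charge on O3. That makes a chain of three atoms with carbon at one end and oxygen at the other. The alkyne is the right-hand molecule, a chain of four carbons with C8 and C5 triply bonded to each other and the aldehyde carbon attached directly to C5. The two alkyne carbons carry different groups, and as drawn C2 meets C8 and O3 meets C5.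

Two bonds form: C2-C8 joins the carbon end of the sulfine to the methyl-bearing alkyne carbon, and O3-C5 joins its oxygen end to the aldehyde-bearing alkyne carbon. In the same step C2-S4 drops to a single bond and C8-C5 drops to a double bond. At the saddle point C2, S4, O3, C5 and C8 form a ring of five atoms.

The product has a new five-membered ring of three carbons, one sulfur and one oxygen, and the formal charges are gone. C2 now bears S4, the isopropyl group and its hydrogen, with a defined configuration as drawn; C5 bears O3 and the aldehyde group; C8 bears the methyl group.

Geometries from B3LYP-D3(BJ)/def2-SVP; on them electronic energies in the gas phase, barriers from the separated molecules. This step's barrier reads 19.4 kcal/mol at B3LYP/def2-SVP and 10.3 kcal/mol at B3LYP-D3(BJ)/def2-SVP, a move by -9.1 kcal/mol. That move has a median of -8.9 kcal/mol in its class (511 steps computed alike) and runs from -10.6 kcal/mol to -6.8 kcal/mol in eight of ten: this step lies inside that span. What to allow for on a next step of this class computed alike: 2.1 kcal/mol around the barrier at B3LYP/def2-SVP with the class's median added, as in eight of ten or more of these steps. For this step too the sum came within the allowance: 10.5 kcal/mol, 0.2 kcal/mol from its barrier at B3LYP-D3(BJ)/def2-SVP. A basis as small as def2-SVP describes oxidised sulfur poorly. B3LYP-D3(BJ)/def2-SVP puts this step's barrier too low: on the same geometries ωB97M-V/def2-TZVP gives 21.2 kcal/mol.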